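`C[n:2]1c(N)[cH:4][cH:9][cH:1]1`

Student: What happens along the path when H9 moves from C9 to the neighbouring ring carbon C1 in this aminopyrrole, and how high is the climb?

Let us start with what the drawing shows. The reactant `C[n:2]1c(N)[cH:4][cH:9][cH:1]1` is a five-membered ring. N2 carries a methyl group and is bonded to C1 on one side and, on the other side, to the ring carbon that carries the amino group. C1 is bonded to C9, C9 to C4, and C4 to the amino-bearing carbon. H9 sits on C9. In the product `C[N:2]1[C+](N)[CH:4]=[C-:9][CH2:1]1`, C9-H9 breaks and C1-H9 forms, so C1 becomes a methylene carbon. As drawn, C9 then bears a negative formal charge and the amino-bearing carbon a positive one. H9, C9 and C1 are the three atoms of the small ring at the transition state.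

What would one expect from the structures alone? A forecaster reasoned that a hydrogen bridging two carbons should be costly, held only weakly by each. It reasoned that the product should lie high above the reactant, since the ring gives up its cyclic conjugation and charges are separated. The forecaster concluded that the transition state should therefore be late. It pictured the old bond to C9 as gone there while the new bond to C1 would be only partly made, so it expected C9-H9 to change before C1-H9. The forecaster expected a single saddle with no hidden intermediate. On the height, the forecaster thought that the two nitrogen groups would ease an otherwise demanding shift.

Now we walk the path. Two conventions come beforehand. For the energies, unless something else is named, an energy here is an electronic energy at B3LYP-D3(BJ)/def2-SVP in the gas phase, and a barrier is counted from the minimum at the reactant end of the path. For the bonds, the bond orders are of Wiberg's kind, in the IAO basis and the charges are IAO charges.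

Look at H9 and its two carbon neighbours on the reactant side of the path: 22% into the stretch of the path in which the bonds change, the electronic energy at B3LYP-D3(BJ)/def2-SVP in the gas phase stands at 56.9 kcal/mol above the minimum at the reactant end of the path; C1-H9 is 1.56 Å long (bond order 0.15), C9-H9 is 1.18 Å long (0.78).

Where does the top lie? The calculation places it as follows: the transition state lies at 53% of the stretch of the path in which the bonds change. On that position, the blind forecast that the transition state would be late does not hold: judged by how far the bond changes have come, the transition state is central. As for the two bonds to H9 at that place, at the transition state, C9-H9 and C1-H9 are about equally far along. On the sequence, the blind forecast that C9-H9 would change before C1-H9 along the path stays open: the calculation does not settle it.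

How high is the top? The calculation gives a 71.1 kcal/mol barrier in electronic energy above the minimum at the reactant end of the path at B3LYP-D3(BJ)/def2-SVP in the gas phase. A second energy on the same geometry gives a 68.1 kcal/mol barrier in electronic energy above the minimum at the reactant end of the path at ωB97M-V/def2-TZVP//B3LYP-D3(BJ)/def2-SVP in the gas phase. On the height, the blind forecast of 65.0 kcal/mol for the barrier in electronic energy above the minimum at the reactant end of the path at B3LYP-D3(BJ)/def2-SVP in the gas phase came out 6.1 kcal/mol too low.

Beyond the top, look again at the same two distances, now near the product end of the path: 92% into the stretch of the path in which the bonds change, the electronic energy at B3LYP-D3(BJ)/def2-SVP in the gas phase stands at 60.8 kcal/mol above the minimum at the reactant end of the path; C1-H9 is 1.13 Å long (bond order 0.85), C9-H9 is 1.81 Å long (0.07).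

Does anything interrupt the passage between these points? On the shape of the path, the blind forecast that the path would run in one stage holds: the path has a single stage.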